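Take the bonds that have to be made and broken in this reaction: `FC(F)[C:8](/[CH:1]=[CH:3]/CCCC[CH:9]=[CH2:2])=[CH2:7]>>FC(F)[C:8]1=[CH:1][C@H:3]2CCCC[C@H:9]2[CH2:2][CH2:7]1`. Two bonds form, C3-C9 and C7-C2. Which bonds break? In the drawing, none goes altogether. C1-C8 rises to a double bond, while C3-C1, C8-C7 and C9-C2 each drop to a single bond. Now look at what that does to the skeleton. You start with an open chain that has a difluoromethyl group on C8 and a tether of four methylene groups leading to a terminal alkene. You finish with two fused six-membered rings, and the difluoromethyl group stands on the one remaining ring double bond. As drawn, from left to right, this step is an intramolecular Diels-Alder reaction. The saddle point between these two ends has a cis ring fusion.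

So how high is that saddle point? And when somebody quotes you "the barrier", what exactly are they quoting? One saddle point can carry several numbers, all of them correct, and you need to know which one is on the board. Does the number belong to one level of theory alone? How far does it move when the level changes? Those are the questions for today.

From here on, unless the sentence names something else, read every energy as electronic energy at ωB97M-V/def2-TZVP on geometries from B3LYP-D3(BJ)/def2-SVP in the gas phase and every barrier as measured from the reactant at its lowest located minimum. The climb to the saddle point comes out as a barrier of 27.0 kcal/mol at ωB97M-V/def2-TZVP//B3LYP-D3(BJ)/def2-SVP in the gas phase, in electronic energy, above the reactant at its lowest located minimum.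

Is that the barrier, then? It is one barrier. Now leave the structures alone and score them again. What do you get? Side by side, on the geometries optimised at B3LYP-D3(BJ)/def2-SVP, the saddle point's and those of the minima on both sides, the barrier in electronic energy above the reactant at its lowest located minimum in the gas phase comes to 21.1 kcal/mol at B3LYP-D3(BJ)/def2-SVP, 24.5 kcal/mol at B3LYP-D3(BJ)/def2-TZVP, 26.7 kcal/mol at M06-2X/def2-TZVP, 28.0 kcal/mol at ωB97X-D/def2-TZVP and 27.0 kcal/mol at ωB97M-V/def2-TZVP.

Next, measure against the level that made the geometries. Take the first comparison: from B3LYP-D3(BJ)/def2-SVP to B3LYP-D3(BJ)/def2-TZVP//B3LYP-D3(BJ)/def2-SVP the barrier, counted from the reactant at its lowest located minimum, rises by 3.4 kcal/mol; both barriers are in electronic energy in the gas phase. What comes with the next method? Here, from B3LYP-D3(BJ)/def2-SVP to M06-2X/def2-TZVP//B3LYP-D3(BJ)/def2-SVP the barrier, counted from the reactant at its lowest located minimum, rises by 5.6 kcal/mol; both barriers are in electronic energy in the gas phase. Now one further comparison: from B3LYP-D3(BJ)/def2-SVP to ωB97X-D/def2-TZVP//B3LYP-D3(BJ)/def2-SVP the barrier, counted from the reactant at its lowest located minimum, rises by 6.9 kcal/mol; both barriers are in electronic energy in the gas phase.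

Where does the step lead? The path ends with a reaction energy of -38.1 kcal/mol at B3LYP-D3(BJ)/def2-SVP in the gas phase, in electronic energy, between the minima at the two ends of the path. The same path has a reaction energy of -41.2 kcal/mol at ωB97M-V/def2-TZVP//B3LYP-D3(BJ)/def2-SVP in the gas phase, in electronic energy, between the minima at the two ends of the path.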